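Question: in the step `Fc1ccc([C:2]#[N+:1][O-:9])cc1.C[C:4]#[C:5]CO>>C[c:4]1[o:9][n:1][c:2](-c2ccc(F)cc2)[c:5]1CO`, which bonds have to be made and broken, what does the step's barrier come to, and what is to be allowed for on a next step of its class?

The step drawn here, read from left to right, is a 1,3-dipolar cycloaddition of a nitrile oxide to an alkyne.

Two bonds have to be made, C2-C5 and O9-C4, and no bond has to be broken outright. C2-N1 and C5-C4 are each drawn as a triple bond on the left and as a ring bond on the right. N1 and O9 stay joined throughout.

The nitrile oxide offers a chain of three atoms, C2, N1 and O9, with a triple bond between C2 and N1, a formal positive charge on N1 and a formal negative charge on O9. C2 bears a benzene ring, and that ring carries fluorine at the position para to C2. The alkyne is a chain of four carbons with a hydroxyl group at one end, and its triple bond lies between C4 and C5. C4 bears a methyl group. C5 bears a methylene group that carries the hydroxyl group. Neither alkyne carbon bears a hydrogen. The hydroxyl oxygen, the fluorine and the benzene carbons carry no labels, and none of their bonds changes.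

As drawn, C2 meets C5, the carbon with the hydroxymethyl group, and O9 meets C4, the carbon with the methyl group. What is new in the product is an isoxazole, a ring of five atoms in the sequence O9, N1, C2, C5, C4, and the formal charges of the nitrile oxide are gone.

Electronic energies in the gas phase, barriers from the separated molecules; both levels on geometries from B3LYP-D3(BJ)/def2-SVP.

The barrier of this step: 11.1 kcal/mol at B3LYP-D3(BJ)/def2-SVP; 13.6 kcal/mol at B3LYP-D3(BJ)/def2-TZVP; the move, +2.5 kcal/mol.

Its class, 111 steps computed alike, has a median of +2.8 kcal/mol for that change, with eight of ten from +2.2 kcal/mol to +3.8 kcal/mol: this step lies inside that span.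

The barrier at B3LYP-D3(BJ)/def2-SVP with the class's median added came within 1.0 kcal/mol of the barrier at B3LYP-D3(BJ)/def2-TZVP in eight of ten or more of these steps: allow for as much on a next step of the class.

This step's own sum, 13.9 kcal/mol, misses its barrier at B3LYP-D3(BJ)/def2-TZVP by 0.3 kcal/mol: within the allowance; taken as it is, the barrier at B3LYP-D3(BJ)/def2-SVP misses that at B3LYP-D3(BJ)/def2-TZVP by 2.5 kcal/mol; this step is one of the 111 steps counted.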